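Question: which bonds change when `C[C:5]#[N+:1][O-:6].C[C:9](C(F)(F)F)=[O:3]>>C[C:5]1=[N:1][O:6][C@@:9](C)(C(F)(F)F)[O:3]1` is read from left to right, and what molecules stand on each side?

C5-O3 and O6-C9 have to be made. What gives way is multiple bonding: C5-N1 drops to a double bond, and O3-C9 drops to a single bond.

The step drawn here, read from left to right, is a 1,3-dipolar cycloaddition of a nitrile oxide to a carbonyl group.

On the left stands the nitrile oxide `C[C:5]#[N+:1][O-:6]`, in which C5 bears a methyl group and is triple-bonded to N1, N1 carries a formal positive charge and O6 carries a formal negative charge. Its partner is the ketone `C[C:9](C(F)(F)F)=[O:3]`, in which C9 is double-bonded to O3 and bears a methyl group and a trifluoromethyl group. C5 and O6 are the two ends of the three-atom chain C5, N1, O6, and they take up the two atoms of the carbonyl group: C5 bonds to the oxygen O3, and O6 bonds to the carbon C9. On the right stands a single molecule, `C[C:5]1=[N:1][O:6][C@@:9](C)(C(F)(F)F)[O:3]1`, with no formal charges and a five-membered ring of C5, N1, O6, C9 and O3. C9 now holds two ring oxygens, O3 and O6, and the drawing gives this centre one defined configuration.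

A reaction energy is the difference between the separate, relaxed molecules of the two sides; all energies are electronic energies in the gas phase; the geometries come from B3LYP-D3(BJ)/def2-SVP and stay the same at both levels. At B3LYP-D3(BJ)/def2-SVP this step's reaction energy is -37.2 kcal/mol; at ωB97M-V/def2-TZVP it is -44.2 kcal/mol; that is a shift of -7.0 kcal/mol. For this class (73 counted steps), the shift has a median of -7.9 kcal/mol, eight of ten from -9.0 kcal/mol to -6.8 kcal/mol; this step, one of those counted, lies inside that span. As to a further step of the class, the class's rule gives that step's reaction energy at ωB97M-V/def2-TZVP as the one at B3LYP-D3(BJ)/def2-SVP less 7.9 kcal/mol, allowing 1.1 kcal/mol, as far as that span reaches from the median; the margin is on the shift between the two levels alone, not on how accurate either level is. This step by the rule: -37.2 kcal/mol less 7.9 kcal/mol comes to -45.1 kcal/mol; at ωB97M-V/def2-TZVP the calculation gives -44.2 kcal/mol, a gap of 0.9 kcal/mol, inside the margin.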